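What changes in this molecule, atom by atom, when boron passes from carbon to oxygen?

Let us read the groups around the reacting atoms straight off the drawing: `C[B:6](C)[CH2:9][C:4](c1cccc([N+](=O)[O-])c1)=[O:8]>>C[B:6](C)[O:8][C:4](c1cccc([N+](=O)[O-])c1)=[CH2:9]`. On the left, B6 carries two methyl groups, and its third neighbour is C9, a methylene carbon. C9 is joined on its other side to C4, the carbonyl carbon, which bears O8 through a double bond and also a benzene ring with a nitro group in the meta position.

As drawn, from left to right, this step is a 1,3-shift of boron from carbon to oxygen in an alpha-boryl ketone.

The molecule on the left is a ketone with a dimethylboryl group on the carbon next to the carbonyl. In it, O8 has C4 as its one neighbour, and C9 holds two hydrogens and the boron. The molecule on the right is an alkene: C9 is its terminal methylene, and C4, its inner carbon, bears the aryl ring and O8. That oxygen now bridges C4 and B6, which makes the product an enol oxygen bound to a dimethylboryl group.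

Two bonds are at stake between the drawn sides. B6-O8 is the new bond on the product side, and B6-C9 is gone. Between the heavy atoms of the old carbonyl unit, C4-O8 drops to a single bond, and C9-C4 rises to a double bond. Around B6, the set of three carbons on the left gives way to two carbons and one oxygen on the right.

Reaction energies are differences between the reactant and the product, each at its lowest located minimum; electronic energies in the gas phase are used throughout; one set of geometries, optimised at B3LYP-D3(BJ)/def2-SVP, serves both levels. This step's reaction energy reads -18.4 kcal/mol at M06-2X/def2-TZVP and -15.6 kcal/mol at ωB97M-V/def2-TZVP; the shift is +2.8 kcal/mol. For this class (68 counted steps), shifts run from +2.5 kcal/mol to +3.6 kcal/mol in eight cases of ten, with a median of +2.8 kcal/mol; this step is among those counted and lies inside that span. Given a further step of the class, add 2.8 kcal/mol to its reaction energy at M06-2X/def2-TZVP to estimate the one at ωB97M-V/def2-TZVP, with a margin of 0.8 kcal/mol (how far the span above reaches from its median); what the margin covers is the shift's spread among the counted steps, not the error of either level. Worked on this step, -18.4 kcal/mol plus 2.8 kcal/mol makes -15.6 kcal/mol: the value at ωB97M-V/def2-TZVP, to the tenth.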